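Let us write the step on the board: `c1cc([c:7](c(F)c1)[O-:3])/C=N/NC(COc1ccc([N+](=O)[O-])cc1)=O.c1(ccc(cc1)F)[CH2:1][Br:9]>>c1ccc(F)[c:7](c1/C=N/NC(=O)COc1ccc([N+](=O)[O-])cc1)[O:3][CH2:1]c1ccc(F)cc1.[Br-:9]`. What happens here is a halide displacement at carbon by an aryloxide.

The forecaster pictured O3 attacking C1 from the back with bromide departing opposite. The forecaster judged this nucleophile to be weakened. It reasoned that the charge was spread into the ring and the conjugated hydrazone. The ortho fluorine was thought to withdraw density from it as well. That charge would have to come back onto oxygen for the new bond, and that should make the barrier higher than for a small localized alkoxide. Against that, the forecaster argued that the benzylic carbon was a good electrophile. It expected the ring to stabilise the transition state and bromide to leave readily. Weighing the two sides, it guessed a height for the barrier.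

The forecaster expected energy to be released because bromide was a much weaker base than the aryloxide and a strong ether bond would form. That should favour a somewhat early transition state. It also reasoned that benzylic substitution would stretch both partial bonds. It guessed a distance for C1-Br9 stretched beyond the reactant bond. It expected O3-C1 to stay long against a finished ether bond.

We now go back to the drawing and name the two bonds to watch: O3-C1 forms and C1-Br9 breaks. O3 sits on ring carbon C7 of the substrate, and C1 is the methylene carbon of the fluorobenzyl bromide. With those two bonds marked, we turn to the calculation.

OrbMol v2 (a neural network potential) yielded both energies and geometries. The zero is the complex of both partners, with gas-phase electronic energy, if nothing else is said.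

We ask how high the step is. It comes out with a barrier of 13.9 kcal/mol. The blind forecast of 12.0 kcal/mol for the barrier ended up 1.9 kcal/mol too low. The path began from a single starting conformer.

Now we look at the bonds themselves. The charges and the Wiberg bond orders come from GFN2-xTB. The computed saddle point shows O3-C1 with a bond order of 0.27 at the saddle, C1-Br9 with a bond order of 0.49 and C7-O3 with a bond order of 1.35. Between the two partners, the substrate has given up charge at the saddle point, and the fluorobenzyl bromide has taken up charge at the transition state.

Let us write the distances on the board, taking C1-Br9 as the first of them. The reactant has C1-Br9 of length 1.98 Å at the start of the path, and the saddle point shows C1-Br9 measuring 2.46 Å at the transition state. The guess of 2.33 Å for C1-Br9 was 0.13 Å too short.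

Then we take O3-C1. The product has O3-C1 at 1.45 Å at the path's end, and the saddle point shows O3-C1 measuring 2.06 Å at the transition state. For this distance, the forecast of 2.03 Å for O3-C1 ended up 0.03 Å too short. The potential stands in for ωB97M-V/def2-TZVPD.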